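`Cl[C:4]1=[CH:1][C@H:5](c2ccccc2)[N:8]=[N:2][CH2:3]1>>Cl[C:4](/[CH:1]=[CH:5]\c1ccccc1)=[CH2:3].[N:8]#[N:2]`

`COC(=O)O[C:4]1=[CH:1][C@H:5](c2ccccc2)[N:8]=[N:2][CH2:3]1>>COC(=O)O[C:4](/[CH:1]=[CH:5]\c1ccccc1)=[CH2:3].[N:8]#[N:2]`

The pair shown is made of two reactions of a single class: each time, from left to right as drawn, a retro-Diels-Alder loss of dinitrogen from a 3,6-dihydropyridazine to a diene.

One change separates the two structures: the chloro member carries a chlorine atom on C4, and the methoxycarbonyloxy member carries a methoxycarbonyloxy group there, bonded to C4 through an oxygen. On the left-hand side of each reaction stands one molecule, a six-membered ring of four carbons and two nitrogens, with C4, C1, C5, N8, N2 and C3 in that order around the ring. C4 and C1 are joined by a double bond, as are N8 and N2; C3 is a methylene carbon, and C5 bears the phenyl group. On the right-hand side stand two molecules: dinitrogen, made of N8 and N2, and an open-chain diene running C3, C4, C1, C5, with a methylene end at C3.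

The bond changes are the same for both members. C5-N8 breaks and C3-N2 breaks, and the ring is gone on the right. C4-C3 rises to a double bond, C5-C1 rises to a double bond, and C1-C4 drops to a single bond. N2-N8 rises to a triple bond.

The changed group stands on C4 on each side. C4 is itself an atom whose bonds change, in C4-C3 and C1-C4, and it is next to C3, whose bond to N2 is lost. C5 and the nitrogens lie further off.

At neither level is a structure relaxed again: reactants and products stand as optimised at B3LYP-D3(BJ)/def2-SVP; right-hand side less left-hand side, taken between the separate, relaxed molecules of the two sides: that is either member's reaction energy; the reaction energies compared are electronic ones, for the gas phase; lower means more negative or less positive, and a lower member is named only where the two differ by more than 1.0 kcal/mol.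

At B3LYP-D3(BJ)/def2-SVP the reaction energy of the chloro member is -31.2 kcal/mol and that of the methoxycarbonyloxy member -32.3 kcal/mol; the difference comes to 1.1 kcal/mol, and the lower value belongs to the methoxycarbonyloxy member.

At ωB97M-V/def2-TZVP, -36.2 kcal/mol is computed as the reaction energy of the chloro member, -36.2 kcal/mol as that of the methoxycarbonyloxy member: to the tenth the two values agree, too close to call.

The difference, the methoxycarbonyloxy member's reaction energy less the chloro member's, is what a formal exchange would cost or give: the methoxycarbonyloxy member's reaction forwards together with the chloro member's backwards.

From B3LYP-D3(BJ)/def2-SVP to ωB97M-V/def2-TZVP, -5.0 kcal/mol is the shift of the chloro member's reaction energy and -3.9 kcal/mol that of the methoxycarbonyloxy member's; the difference was -1.1 kcal/mol and becomes 0.0 kcal/mol: a change of 1.1 kcal/mol.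

For this class the count runs over 315 pairs, which draw on 253 reactions: one reaction energy shifts by 4.5 kcal/mol and a pair's difference by 0.5 kcal/mol (median sizes); in eight pairs out of ten the difference changes by 1.2 kcal/mol at most; of 240 pairs with a lower member at B3LYP-D3(BJ)/def2-SVP, that member is still the lower at ωB97M-V/def2-TZVP in 201, the other one in none, and the call is too close in 39; this pair is one of the pairs counted for the class.

Looking ahead to the next pair of this class, estimate the difference at ωB97M-V/def2-TZVP by the one at B3LYP-D3(BJ)/def2-SVP; eight times out of ten the two lie within 1.2 kcal/mol; the ranking is kept in 201 of 240 ranked pairs; a difference changes by 0.5 kcal/mol in the median, a reaction energy on its own shifts by 4.5 kcal/mol: at least twice as much; agreement between the two settings is counted; the accuracy of either level is a separate matter.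

Held against that rule, this pair's difference changes by 1.1 kcal/mol, within the rule's 1.2 kcal/mol; and a ranking is possible at B3LYP-D3(BJ)/def2-SVP (the methoxycarbonyloxy member lower) but not at ωB97M-V/def2-TZVP.

How often such an estimate holds was counted on some computed cases of the class; for further cases it may hold less often.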